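`O=C1CC[N+:4](=[CH2:9])[N-:3]1.CC(=O)N[CH:2]=[CH2:6]`

The bonds to be made and broken lie between C9, N4, N3, C2 and C6: where do you find them? Here, in the reaction as drawn: `O=C1CC[N+:4](=[CH2:9])[N-:3]1.CC(=O)N[CH:2]=[CH2:6]>>CC(=O)N[C@H:2]1[N:3]2C(=O)CC[N:4]2[CH2:9][CH2:6]1`

The step drawn here, read from left to right, is a 1,3-dipolar cycloaddition of an azomethine imine to an alkene.

What is the molecule on the left? It is a five-membered ring of two adjacent nitrogens, N3 and N4, two methylene carbons and a carbonyl carbon. N3 carries the formal negative charge and is bonded to the carbonyl carbon. N4 carries the formal positive charge and holds C9, a methylene carbon outside the ring, by a double bond. And its partner? You have an alkene, with C6 as its methylene end and C2 as a carbon bearing one hydrogen and the acetamido group, attached through that group's nitrogen. Two bonds form: C9-C6 joins the two methylene carbons, and N3-C2 joins the ring nitrogen to the substituted alkene carbon. C9-N4 drops to a single bond, and C6-C2 drops to a single bond. What do you get? N3, N4, C9, C6 and C2 make a new five-membered ring, which shares both nitrogens with the original ring. The drawn product has lost both formal charges. C2 now carries N3, C6, the acetamido nitrogen and one hydrogen, and the drawing gives it a defined configuration.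

The zero of every barrier is the separated molecules; all barriers rest on electronic energies from B3LYP-D3(BJ)/def2-SVP; the structures are the gas-phase ones throughout, and a solvent model is laid on them in single-point calculations. This step has a barrier of 8.0 kcal/mol in a conductor-like polarizable continuum model of acetonitrile and one of 7.5 kcal/mol in the SMD (solvation model based on density) continuum model of acetonitrile: the change of model shifts the barrier by -0.5 kcal/mol. In the class as counted, 247 steps, the shift of the barrier has -0.7 kcal/mol as its median and -1.2 kcal/mol to -0.4 kcal/mol as the span of eight in ten; this step is one of the counted; it lies within that span. As for a further step of this class, to get the barrier in the SMD model of acetonitrile, take 0.7 kcal/mol off the one in the conductor-like model of acetonitrile; the margin on that is 0.5 kcal/mol (so far does the span reach from its median); the margin tells how well the one model's barrier can stand in for the other's, nothing on either model's accuracy; more than half of the median shift is margin here (0.5 kcal/mol of 0.7 kcal/mol): the direction carries to a further step, the size much less so. For the step at hand, 8.0 kcal/mol less 0.7 kcal/mol gives 7.3 kcal/mol, and the calculation in the SMD model of acetonitrile has 7.5 kcal/mol; the gap, 0.2 kcal/mol, lies inside the margin; had nothing been taken off, 0.5 kcal/mol would lie between the two. The transition state computed for this step is the exo one; the endo one lies lower in energy.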